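Study notes, one small ring. The step as drawn: `CCO[C:5]1=[CH:6][C:7](=O)[C@H:4]1C#N>>CCO/[C:5]([CH:6]=[C:7]=O)=[CH:4]/C#N`. The ring has four members. C4 is the saturated ring carbon and carries the cyano group. Its neighbour C7 is the carbonyl carbon, C6 carries a single hydrogen, and C5 carries the ethoxy group. Comparing the two sides, C7-C4 breaks, C7-C6 rises to a double bond, C5-C4 rises to a double bond and C6-C5 drops to a single bond.

The step drawn here, read from left to right, is an electrocyclic ring opening of a cyclobutenone to a vinylketene.

The forecaster reasoned that the ethoxy group on C5 would stabilise the reactant through the ring double bond to the carbonyl at C7, and that this would raise the cost of opening. The forecaster reasoned from the unsubstituted ring and expected the cyano group on C4 to lower the barrier. The forecaster thought a ketene a poorer group than a ring carbonyl, which should leave the opening uphill. Still, the forecaster expected the conjugated chain from C5 through C4 to the nitrile to pull the reaction toward thermoneutral. The forecaster concluded that the barrier would come out below the unsubstituted ring's and the reaction slightly uphill.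

Now the climb itself. For the numbers that come next, the level is ωB97M-V/def2-TZVP//B3LYP-D3(BJ)/def2-SVP in the gas phase and the energies are given in electronic energy, unless something else is named; a barrier is counted from the minimum at the reactant end of the path. The calculation has a barrier of 21.3 kcal/mol in electronic energy above the minimum at the reactant end of the path at ωB97M-V/def2-TZVP//B3LYP-D3(BJ)/def2-SVP in the gas phase. The blind forecast of 26.0 kcal/mol for the barrier in electronic energy above the minimum at the reactant end of the path at ωB97M-V/def2-TZVP//B3LYP-D3(BJ)/def2-SVP in the gas phase came out 4.7 kcal/mol too high.

Next I go through the kinds of energy. With zero-point energy in, the step shows a barrier of 19.8 kcal/mol in electronic energy with zero-point energy above the minimum at the reactant end of the path at ωB97M-V/def2-TZVP//B3LYP-D3(BJ)/def2-SVP in the gas phase.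

The enthalpy of activation is the enthalpy difference between the saddle point and the reactant minimum, with zero-point and thermal vibrational energy included.

For this kind of energy the opening has a barrier of 19.8 kcal/mol in enthalpy above the minimum at the reactant end of the path at ωB97M-V/def2-TZVP//B3LYP-D3(BJ)/def2-SVP in the gas phase. Free energy brings a barrier of 20.0 kcal/mol in free energy (harmonic, 1 atm) above the minimum at the reactant end of the path at ωB97M-V/def2-TZVP//B3LYP-D3(BJ)/def2-SVP in the gas phase. Changing the standard state gives a barrier of 20.0 kcal/mol in free energy (harmonic, 1 M) above the minimum at the reactant end of the path at ωB97M-V/def2-TZVP//B3LYP-D3(BJ)/def2-SVP in the gas phase. Treating the low modes separately leads to a barrier of 19.9 kcal/mol in free energy (low modes after Grimme, 1 atm) above the minimum at the reactant end of the path at ωB97M-V/def2-TZVP//B3LYP-D3(BJ)/def2-SVP in the gas phase. With that treatment and the other standard state, the opening has a barrier of 19.9 kcal/mol in free energy (low modes after Grimme, 1 M) above the minimum at the reactant end of the path at ωB97M-V/def2-TZVP//B3LYP-D3(BJ)/def2-SVP in the gas phase.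

Then the same structures go through other levels. Keeping the structures of the saddle point and of the minima on both sides as B3LYP-D3(BJ)/def2-SVP gave them, the barrier in electronic energy above the minimum at the reactant end of the path in the gas phase is 18.4 kcal/mol at B3LYP-D3(BJ)/def2-SVP, 19.8 kcal/mol at PBE0-D3(BJ)/def2-TZVP, 22.6 kcal/mol at ωB97X-D/6-311+G(d,p), 23.9 kcal/mol at ωB97X-D/def2-SVP and 21.3 kcal/mol at ωB97M-V/def2-TZVP. Taking the shifts one at a time, set against B3LYP-D3(BJ)/def2-SVP, PBE0-D3(BJ)/def2-TZVP//B3LYP-D3(BJ)/def2-SVP raises the barrier, counted from the minimum at the reactant end of the path, by 1.4 kcal/mol, both in electronic energy in the gas phase. Next, set against B3LYP-D3(BJ)/def2-SVP, ωB97X-D/6-311+G(d,p)//B3LYP-D3(BJ)/def2-SVP raises the barrier, counted from the minimum at the reactant end of the path, by 4.2 kcal/mol, both in electronic energy in the gas phase. Then, with the smaller basis, set against B3LYP-D3(BJ)/def2-SVP, ωB97X-D/def2-SVP//B3LYP-D3(BJ)/def2-SVP raises the barrier, counted from the minimum at the reactant end of the path, by 5.6 kcal/mol, both in electronic energy in the gas phase.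

The continuum models go in at the end, two for each of the two solvents. Going from the gas phase to a conductor-like polarizable continuum model of acetonitrile at B3LYP-D3(BJ)/def2-SVP, in electronic energy, moves the barrier, counted from the minimum at the reactant end of the path, by 0.1 kcal/mol, which counts as about the same. In the same solvent, going from the gas phase to the SMD (solvation model based on density) continuum model of acetonitrile at B3LYP-D3(BJ)/def2-SVP, in electronic energy, moves the barrier, counted from the minimum at the reactant end of the path, by 0.2 kcal/mol, which counts as about the same. Turning to the other solvent, going from the gas phase to a conductor-like polarizable continuum model of toluene at B3LYP-D3(BJ)/def2-SVP, in electronic energy, moves the barrier, counted from the minimum at the reactant end of the path, by 0.0 kcal/mol, which counts as about the same. There, going from the gas phase to the SMD (solvation model based on density) continuum model of toluene at B3LYP-D3(BJ)/def2-SVP, in electronic energy, moves the barrier, counted from the minimum at the reactant end of the path, by 0.5 kcal/mol, which counts as about the same.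

Now where the step leads.

The opening ends with a reaction energy of -1.9 kcal/mol in electronic energy between the minima at the two ends of the path at B3LYP-D3(BJ)/def2-SVP in the gas phase.

The opening also shows a reaction energy of 1.1 kcal/mol in electronic energy between the minima at the two ends of the path at ωB97M-V/def2-TZVP//B3LYP-D3(BJ)/def2-SVP in the gas phase.

The blind forecast of 3.0 kcal/mol for the reaction energy in electronic energy between the minima at the two ends of the path at ωB97M-V/def2-TZVP//B3LYP-D3(BJ)/def2-SVP in the gas phase came out 1.9 kcal/mol too high, which counts as a hit.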